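Start with what sits on the reacting carbons in `Oc1ccc([C:4](=[CH2:2])/[CH:7]=[CH:6]\[CH3:8])cc1>>Oc1ccc(/[C:4]([CH3:2])=[CH:7]/[CH:6]=[CH2:8])cc1`. On the left, C4 carries three things: the para-hydroxyphenyl group, the methylene end C2 joined to it by a double bond, and the chain carbon C7. C7 and C6 each bear one hydrogen and are joined by a second double bond, and C6 carries the methyl group C8. That second double bond is drawn cis, with C4 and C8 on the same side of it. The two double bonds are linked through the single bond between C4 and C7, so the left-hand molecule is a diene with the aryl group on an inner carbon and a methyl group on one end.

On the right the same five carbons stand in the same order, but the labels have traded jobs. C2 is now a methyl group on C4, and C8 is the methylene end of a vinyl group on C7. The hydroxyphenyl group is still on C4, and it stands opposite the vinyl group across the double bond between C4 and C7.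

Count the hydrogens and the change is plain. C8 starts with three and C2 with two; on the right C8 has two and C2 has three. So one hydrogen, H8, travels from one end of the chain to the other, and both double bonds shift one place along the chain. The carbon skeleton stays as drawn, no bond of the ring or the hydroxyl group changes, and both sides are neutral isomers.

How high is the barrier to carrying H8 from C8 to C2? Energies are electronic, at B3LYP-D3(BJ)/def2-SVP; the barrier is counted from the minimum at the reactant end of the path; each number in a solvent rests on single points at the gas-phase geometries and is set against the gas phase; 0.5 kcal/mol or less counts as about the same. For this hydrogen shift the calculation finds a barrier of 32.1 kcal/mol in the gas phase. In acetonitrile the conductor-like model lowers the barrier by 0.3 kcal/mol and SMD lowers it by 0.4 kcal/mol: both count as about the same as in the gas phase. In toluene the conductor-like model lowers the barrier by 0.2 kcal/mol and SMD lowers it by 0.2 kcal/mol: both count as about the same as in the gas phase. Acetonitrile and toluene leave the barrier about where the other does, 0.1 kcal/mol apart, both in the conductor-like model. Charges are IAO charges. The named atoms are the five chain carbons C2, C4, C6, C7 and C8 and the travelling hydrogen H8: the H8-C8 bond breaks, the H8-C2 bond forms, C8-C6 and C7-C4 rise to double bonds, and C6-C7 and C4-C2 drop to single bonds. The named atoms bear about as much charge, whatever its sign, at the transition state as at the reactant end of the path. In every 100 steps computed alike whose named atoms bear about as much charge, signs aside, at the transition state, acetonitrile in the conductor-like model lowers the barrier in 51, raises it in 16 and leaves it about the same in 33: this step belongs to the 33 with about the same barrier; in SMD acetonitrile leaves this step's barrier about the same.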